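`CC[C:6]#[N+:1][N-:3]C.CC(C)(C)[C:5]#[CH:7]>>CC[c:6]1[n:1][n:3](C)[c:5](C(C)(C)C)[cH:7]1`

`CC[C:6]#[N+:1][N-:3]C.CC(C)[C:5]#[CH:7]>>CC[c:6]1[n:1][n:3](C)[c:5](C(C)C)[cH:7]1`

The two reactions shown share their class: either one, taken from left to right as drawn, is a 1,3-dipolar cycloaddition of a nitrile imine to an alkyne.

On the left-hand side, the tert-butyl member and the isopropyl member hold the same nitrile imine, with an ethyl group on C6 and a methyl group on N3, beside an alkyne whose terminal carbon C7 bears a hydrogen. In the nitrile imine, N1 carries the positive formal charge and N3 the negative one. The right-hand side of each member is one molecule, with a ring of five atoms running C6, N1, N3, C5, C7. It has two bonds that the left-hand side lacks: C6-C7 and N3-C5. The triple bonds C6-N1 and C7-C5 are gone, each of these atom pairs now being bonded within the ring, and the formal charges on N1 and N3 are gone as well. The one group that is changed stands on C5, an atom whose bonds change: a tert-butyl group in the tert-butyl member, an isopropyl group in the isopropyl member. On the left-hand side C5 is an alkyne carbon; on the right-hand side it is a ring carbon bonded to N3 and C7. The carbon attached to C5 bears three methyl groups in the tert-butyl member, and two methyl groups and a hydrogen in the isopropyl member.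

Which member has the lower, that is the more negative, reaction energy is said only for differences above 1.0 kcal/mol; the four numbers rest on the structures optimised at B3LYP-D3(BJ)/def2-SVP; neither the kind of energy nor the medium changes: each number is an electronic reaction energy in the gas phase; right-hand side less left-hand side, taken between the separate, relaxed molecules of the two sides: that is either member's reaction energy.

The tert-butyl member has a reaction energy of -106.4 kcal/mol at M06-2X/def2-TZVP, the isopropyl member one of -108.5 kcal/mol; the two differ by 2.1 kcal/mol, with the isopropyl member the lower.

At ωB97M-V/def2-TZVP the reaction energy of the tert-butyl member is -110.3 kcal/mol and that of the isopropyl member -112.4 kcal/mol, so that the isopropyl member lies 2.1 kcal/mol lower.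

Subtracting the tert-butyl member's reaction energy from the isopropyl member's gives the energy of a formal exchange: the isopropyl member's reaction forwards, the tert-butyl member's backwards.

As the level changes, the tert-butyl member's reaction energy shifts by -3.9 kcal/mol, the isopropyl member's by -3.9 kcal/mol: the difference stays at -2.1 kcal/mol, the same to the tenth.

For 190 counted pairs from 199 reactions of the class, signs aside, the median is 4.2 kcal/mol for a reaction energy's shift and 0.3 kcal/mol for a difference's change, and 0.6 kcal/mol bounds the change in eight pairs out of ten; 137 pairs can be ranked at M06-2X/def2-TZVP, and at ωB97M-V/def2-TZVP the ranking is unchanged in 130, reversed in none and lost, as too close, in 7; this pair was itself counted for the class.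

On a further pair from this class, the difference at ωB97M-V/def2-TZVP can be put equal to the one at M06-2X/def2-TZVP, a rule that is off by 0.6 kcal/mol or less eight times out of ten; the lower member stays the lower in 130 of 137 pairs that can be ranked; for a single reaction energy the median shift is 4.2 kcal/mol: at least twice a difference's 0.3 kcal/mol; agreement between the two settings is counted; the accuracy of either level is a separate matter.

The rule holds exactly here: the difference is the same to the tenth at both settings; the ranking is the same both times: the isopropyl member lies lower at M06-2X/def2-TZVP and at ωB97M-V/def2-TZVP.

How often such an estimate holds was counted on some computed cases of the class; for further cases it may hold less often.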